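`[F:3][C:1][F:7].CC(=O)C(C)(C)[C:4]#[CH:2]`

Two bonds have to be made in this step, C1-C2 and C1-C4, and both of them start from the one atom C1. Nothing in the drawing has to be broken outright: C2-C4 stands as a triple bond on the left and as a double bond on the right, and F3 and F7 stay on C1 from start to finish.

The reaction as drawn is `[F:3][C:1][F:7].CC(=O)C(C)(C)[C:4]#[CH:2]>>CC(=O)C(C)(C)[C:4]1=[CH:2][C@@:1]1([F:3])[F:7]`. The step drawn here, read from left to right, is an addition of a singlet carbene to an alkyne (a cyclopropene forms).

On the left, C1 is a carbon with two fluorines and only those two bonds. C2 is the terminal carbon of the alkyne and carries its hydrogen. C4 is the inner alkyne carbon, attached to a quaternary carbon that bears two methyl groups and an acetyl group. On the right, C1, C2 and C4 form a three-membered ring, with the double bond between C2 and C4, and C1 carries both fluorines. The ketone group lies outside the ring, and its atoms are drawn unchanged on both sides.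

Both new bonds run from C1 to the two ends of C2-C4, so the open matters concern the path between these structures: how high it climbs, where its transition state lies, and how far the bonds have come at that point. The level is B3LYP-D3(BJ)/def2-SVP in the gas phase and the energies are given in electronic energy, unless something else is named; a barrier is counted from the complex of the two partners. Bond orders are Wiberg bond orders in the IAO basis.

Where on the path does the transition state lie? The transition state lies at 40% of the stretch of the path in which the bonds change. What are the distances from C1 to C2 and to C4 at that point? At 40% of the stretch of the path in which the bonds change the electronic energy at B3LYP-D3(BJ)/def2-SVP in the gas phase is 8.3 kcal/mol above the complex of the two partners, with C1-C2 at 2.50 Å (bond order 0.37), C1-C4 at 1.93 Å (0.42). How high is the barrier there? The calculation gives an 8.3 kcal/mol barrier in electronic energy above the complex of the two partners at B3LYP-D3(BJ)/def2-SVP in the gas phase. Beside it stands a 14.4 kcal/mol barrier in electronic energy above the complex of the two partners at ωB97M-V/def2-TZVP//B3LYP-D3(BJ)/def2-SVP in the gas phase. How far have the two forming bonds come at the transition state, counted in bond order? The two forming bonds have made 38% of their change in bond order at the transition state, on average: by that measure (under 40% early, over 60% late) it is early; where it lies on the way, in per cent of the stretch, is another measure. Along the path the bonds change in one stage.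

The bonds to read next are C1-C2 and C1-C4, the two that close the ring. At 51% of the stretch of the path in which the bonds change the electronic energy at B3LYP-D3(BJ)/def2-SVP in the gas phase is 6.1 kcal/mol above the complex of the two partners, with C1-C2 at 2.37 Å (bond order 0.54), C1-C4 at 1.72 Å (0.67). The atom to look at now is C1, with its bonds C1-C2 and C1-C4: at 96% of that stretch the energy is -21.8 kcal/mol, with C1-C2 at 1.75 Å (bond order 0.85), C1-C4 at 1.41 Å (1.05).

At 96% of that stretch the path is not yet at its end: the energy there lies 31.7 kcal/mol above the minimum at the product end of the path. The step has a -53.5 kcal/mol reaction energy in electronic energy between the minima at the two ends of the path at B3LYP-D3(BJ)/def2-SVP in the gas phase. This step's reaction energy is better taken from ωB97M-V/def2-TZVP, which on the same geometries gives -47.4 kcal/mol.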